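What does this step do to its atoms, and how high is its barrier?

Start from the groups on the reacting atoms in the reaction as drawn: `CC(C)(C)c1cc[c:1](-[c:2]2[n:6][o:5][c:4](=O)[o:9]2)cn1>>CC(C)(C)c1cc[c:1]([N:6]=[C:2]=[O:9])cn1.O=[C:4]=[O:5]`. The step drawn here, read from left to right, is a loss of carbon dioxide from a dioxazolone to an isocyanate (the Lossen type).

The reactant is two rings joined by the single bond C1-C2. C1 belongs to a six-membered pyridine ring and carries no hydrogen. The ring nitrogen stands meta to C1, and a tert-butyl group sits para to C1, on the ring carbon next to that nitrogen. C2 belongs to the five-membered ring, whose atoms run C2, N6, O5, C4, O9 and back to C2. Beyond the pyridine ring at C1, C2 has just two neighbours, N6 and O9. N6 carries no substituent: its only neighbours are C2 and O5. C4 sits between the two ring oxygens, O5 and O9, and also bears a carbonyl oxygen. The tert-butyl group and the ring nitrogen stand apart from the reacting atoms, and none of their bonds is among those that change.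

Now the changes, all in the same step. Three bonds break: C1-C2, which joins the two rings, and N6-O5 and C4-O9, which lie in the five-membered ring. One bond forms, C1-N6. C2-O9 rises to a double bond, and so does O5-C4.

What is new in the products is a pyridine ring bearing N6 at C1, with N6 double-bonded to C2 and C2 double-bonded to O9, the isocyanate group. Carbon dioxide is C4 with O5 and its carbonyl oxygen.

In this class one molecule passes through the saddle point; level, geometries and harmonic frequencies: B3LYP-D3(BJ)/def2-SVP, gas phase; both barriers count from the reactant at its lowest located minimum. Added here is the change in zero-point energy, the energy that a molecule's vibrations keep even at absolute zero. In electronic energy 41.8 kcal/mol, with zero-point energy 38.6 kcal/mol: this reaction's correction comes to -3.2 kcal/mol. Over 233 counted reactions of the class: a median of -3.2 kcal/mol, -3.3 kcal/mol to -3.0 kcal/mol for four in five. What to try on a further reaction of the class: take off 3.2 kcal/mol, allow a margin of 0.2 kcal/mol; at least four cases in five stayed inside that. For this reaction the median correction gives 38.6 kcal/mol, the computed barrier 38.6 kcal/mol: a gap of 0.0 kcal/mol, inside the margin.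

How often such an estimate holds was counted on some computed cases of the class; for further cases it may hold less often.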